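Question: how high is the barrier, and what does the transition state look like, when the ring `C[c:1]1[n:8][nH:9][c:3](=[O:4])[nH:2]1` expels its carbonyl carbon and oxygen as `[C-]#[O+]` and leaves the open chain `[H]/N=N/C(C)=N/[H]`?

The forecaster could see the drawn structures, the list of bonds that change, and the method to be used; it could see no energy, no length and no bond order. What the structures show is plain enough. The reactant is a five-membered ring in which C3 carries O4 outside the ring and is bonded to two ring nitrogens, N2 and N9, each bearing a hydrogen. C1 carries the methyl group and sits between N2 and N8. In the step C3-N2 breaks and N9-C3 breaks, so C3 leaves with O4. The atoms N9, N8, C1 and N2 remain as a chain.

From this the forecaster reasoned toward a barrier. It reasoned that the two bonds at C3 are amide-like and stiff, and that both would have to be stretched before anything is paid back. It expected the delocalisation of the ring to be given up along the way. The new double bond between the nitrogens and the stability of the small fragment should, in the forecaster's view, come too late to help. The forecaster concluded that the barrier should exceed that of ordinary extrusions of this kind from carbon rings.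

On the geometry the forecaster argued that the two breaking bonds would behave differently. It thought that N9-C3 should be weakened by the lone pair of the neighbouring nitrogen, and that this bond would profit from the developing azo unit. It expected N9-C3 to be strongly stretched at the saddle point. The forecaster reasoned that C3-N2 would be supported by delocalisation toward C1, and that it should be only moderately elongated. The forecaster judged that the fragmentation would cost much energy, and it expected a saddle point that looks like the products.

Now the calculation, beginning with the geometry. The ring starts with C3-N2 measuring 1.40 Å at the reactant end of the path and N9-C3 measuring 1.38 Å. At the saddle point the optimised structure has C3-N2 measuring 2.16 Å at the transition state. On this distance, the forecast of 1.65 Å for C3-N2 came out 0.51 Å too short. The other bond to the departing carbon appears as N9-C3 measuring 1.97 Å. The forecast of 2.05 Å for N9-C3 came out 0.08 Å too long, which counts as a hit. Set side by side, C3-N2 at the transition state, 2.16 Å, is longer than N9-C3, 1.97 Å.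

The next question is how much bonding is left. A word on definitions: bond orders are Wiberg bond orders in the IAO basis and charges are IAO charges, at B3LYP-D3(BJ)/def2-SVP. The analysis finds that the bond order of C3-N2 at the transition state, 0.31, is smaller than that of N9-C3, 0.46. Expressed as progress, C3-N2 stands at 72% of its change in bond order at the transition state, and N9-C3 stands at 60% of its change in bond order. The carbonyl unit shows C3-O4 with a bond order of 2.24. In the remaining chain there are C1-N2 with a bond order of 1.68, C1-N8 with a bond order of 1.18 and N8-N9 with a bond order of 1.63. The charge on the departing carbon can be followed as well: the calculation has C3 with a charge of 0.46 e at the reactant end of the path and C3 with a charge of 0.19 e at the transition state. For the course as a whole, the path has a single stage, and the two breaking bonds have made 66% of their change in bond order on average at the transition state. Regarding the place of the saddle point on the path, the blind forecast that the transition state would be late holds: this is a late transition state.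

The energy remains. By convention, barriers are counted from the minimum at the reactant end of the path; unless something else is named they are given in electronic energy, in the gas phase, at ωB97M-V/def2-TZVP//B3LYP-D3(BJ)/def2-SVP. The fragmentation has a reaction energy in electronic energy between the minima at the two ends of the path at ωB97M-V/def2-TZVP//B3LYP-D3(BJ)/def2-SVP in the gas phase that comes to 59.6 kcal/mol. To reach the saddle point the ring must surmount a barrier in electronic energy above the minimum at the reactant end of the path at ωB97M-V/def2-TZVP//B3LYP-D3(BJ)/def2-SVP in the gas phase that comes to 82.3 kcal/mol. Against that figure, the blind forecast of 62.0 kcal/mol for the barrier in electronic energy above the minimum at the reactant end of the path at ωB97M-V/def2-TZVP//B3LYP-D3(BJ)/def2-SVP in the gas phase came out 20.3 kcal/mol too low.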